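`CS[C:1](=[S:9])[O:4][CH2:5][CH2:8]C(F)(F)C(F)(F)F>>CS[C:1]([SH:9])=[O:4].FC(F)(F)C(F)(F)[CH:8]=[CH2:5]`

`CS[C:1](=[S:9])[O:4][CH2:5][CH2:8]CC#N>>CS[C:1]([SH:9])=[O:4].N#CC[CH:8]=[CH2:5]`

The pair shown is made of two reactions of a single class: from left to right as drawn, a Chugaev elimination each time.

The one change between the two structures is the group on C8: a pentafluoroethyl group in the pentafluoroethyl member, a cyanomethyl group in the cyanomethyl member. On the left-hand side of each reaction stands a single molecule, a xanthate, in which C1 carries a double bond to S9 and a single bond to O4, O4 is bonded to C5, C5 to C8, and C8 holds H8. On the right-hand side stand two molecules. One carries C1, O4, S9 and H8; the other is a terminal alkene built on C5 and C8, and it holds the changed group. Both reactions make and break the same bonds. The H8-S9 bond forms. The H8-C8 bond and the C5-O4 bond break. C8-C5 rises to a double bond, O4-C1 rises to a double bond, and C1-S9 drops to a single bond. The changed group sits directly on C8 on both sides: on an atom whose bonds change, one bond away from C5 and two away from O4.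

Which member has the lower, that is the more negative, reaction energy is said only for differences above 1.0 kcal/mol; at neither level is a structure relaxed again: reactants and products stand as optimised at B3LYP-D3(BJ)/def2-SVP; the four reaction energies are electronic energies, computed for the gas phase; either member's reaction energy is a difference between the separate, relaxed molecules of the two sides: right-hand side less left-hand side.

The reaction energies at M06-2X/def2-TZVP are 15.1 kcal/mol (the pentafluoroethyl member) and 13.9 kcal/mol (the cyanomethyl member); the two differ by 1.2 kcal/mol, with the cyanomethyl member the lower.

The pentafluoroethyl member's reaction energy at ωB97M-V/def2-TZVP amounts to 13.6 kcal/mol, the cyanomethyl member's to 12.6 kcal/mol; the two differ by 1.0 kcal/mol: too close to call.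

The cyanomethyl member's reaction energy less the pentafluoroethyl member's equals the energy of an exchange on paper, in which the cyanomethyl member's reaction runs forwards and the pentafluoroethyl member's backwards.

Putting ωB97M-V/def2-TZVP in place of M06-2X/def2-TZVP shifts the pentafluoroethyl member's reaction energy by -1.5 kcal/mol and the cyanomethyl member's by -1.3 kcal/mol; the difference was -1.2 kcal/mol and becomes -1.0 kcal/mol: a change of 0.2 kcal/mol.

The count for this class covers 74 pairs built from 90 reactions: 0.3 kcal/mol is the median size of a difference's change, 0.9 kcal/mol that of a reaction energy's shift; in eight pairs out of ten the change is 0.6 kcal/mol or less; for the 59 pairs that can be ranked at M06-2X/def2-TZVP, the ranking at ωB97M-V/def2-TZVP is the same in 57, reversed in none and too close to call in 2; this pair was itself counted.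

For a pair of the class that was not counted, carry the difference at M06-2X/def2-TZVP over unchanged; eight times out of ten the difference at ωB97M-V/def2-TZVP lies within 0.6 kcal/mol of that; of the 59 ranked pairs the ranking survives in 57; the 0.3 kcal/mol of a difference compares with 0.9 kcal/mol for a reaction energy on its own: at least double; whether either level is right in itself, these counts do not say.

This pair's own difference changes by 0.2 kcal/mol between the two settings, within the rule's 0.6 kcal/mol; and a ranking is possible at M06-2X/def2-TZVP (the cyanomethyl member lower) but not at ωB97M-V/def2-TZVP.

How often such an estimate holds was counted on some computed cases of the class; for further cases it may hold less often.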